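In `CS[C:2](=[S:6])[O:9][CH2:7][CH2:5]OC(C)=O>>CS[C:2]([SH:6])=[O:9].CC(=O)O[CH:5]=[CH2:7]` the bonds to be dealt with are H5-S6, which has to be made, and H5-C5 and C7-O9, which have to be broken. The step drawn here, read from left to right, is a Chugaev elimination.

The reactant, `CS[C:2](=[S:6])[O:9][CH2:7][CH2:5]OC(C)=O`, is a two-carbon chain with a different ester group at each end. C7 is a methylene carbon and carries O9. O9 links it to C2, the carbon of a xanthate group. C2 has three partners as drawn: O9 by a single bond, S6 by a double bond, and a sulfur atom that bears a methyl group. That sulfur and its methyl group take part in none of the bond changes. C5, the other carbon of the chain, is joined to C7 by a single bond. It also carries two hydrogens, one of them H5, and the oxygen of an acetate group. The acetate group is the same on both sides of the arrow, and it stays on C5.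

Read along the connections from S6, the atoms run C2, O9, C7, C5 and then H5. In the reactant, S6 and H5 are the two ends of that run of atoms. The new H5-S6 bond joins them, and at the saddle point the reacting atoms form a ring of six atoms.

With C7-O9 and H5-C5 broken, the reactant is split into two molecules. One product, `[CH2:7]=[CH:5]OC(C)=O`, is vinyl acetate: C5-C7 rises to a double bond, C5 bears the acetate group and one hydrogen, and C7 is a methylene end. The other product, `CS[C:2](=[O:9])[SH:6]`, has the methyl-bearing sulfur still on C2: O9-C2 rises to a double bond, C2-S6 drops to a single bond, and S6 now bears the former H5.

B3LYP-D3(BJ)/def2-SVP for energies, geometries and harmonic frequencies alike, an ideal gas at 298.15 K and 1 atm; in this class one molecule passes through the saddle point, and barriers count from the reactant at its lowest located minimum. The Gibbs free energy of activation is the electronic barrier plus the changes in zero-point energy and thermal enthalpy, plus the entropy term, which is minus the temperature times the change in entropy. The barrier goes from 42.7 kcal/mol in electronic energy to 38.5 kcal/mol in free energy: by -4.2 kcal/mol. 109 reactions counted for the class: a median correction of -4.8 kcal/mol, four in five between -5.9 kcal/mol and -3.2 kcal/mol; here it lies inside that range. Taking 4.8 kcal/mol off the electronic barrier of each of these reactions gave the one in free energy to within 1.6 kcal/mol in at least four cases in five: the margin to keep. What the median correction gives here, 37.9 kcal/mol, misses the computed 38.5 kcal/mol by 0.6 kcal/mol: inside the margin.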